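`C[C@@H:3]1[CH:8]=[C:7](Cl)[CH2:9][C:1]1=[O:2]>>C/[CH:3]=[CH:8]/[C:7](Cl)=[CH2:9].[C-:1]#[O+:2]`

`C[C@H:3]1[CH:8]=[C:7](C=O)[CH2:9][C:1]1=[O:2]>>C/[CH:3]=[CH:8]/[C:7](C=O)=[CH2:9].[C-:1]#[O+:2]`

The pair shown is made of two reactions of a single class: from left to right as drawn, a cheletropic loss of carbon monoxide from a cyclic ketone to a diene each time.

The two structures differ at one atom: C7 carries a chlorine atom in the chloro member and a formyl group in the formyl member. The left-hand side of each reaction is a single molecule, a five-membered cyclic ketone that also holds one ring double bond. The right-hand side is two molecules, an open-chain diene and carbon monoxide. In both members C3-C1 and C9-C1 break, and C1 and O2 make up the carbon monoxide. C3-C8 and C7-C9 each rise to a double bond, C8-C7 drops to a single bond, and C1-O2 rises to a triple bond. On each side the changed group sits on C7, an atom of C8-C7 and C7-C9. C7 is joined to C9, which on the left-hand side is bonded to C1.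

The four numbers rest on the structures optimised at B3LYP-D3(BJ)/def2-SVP, on which the harmonic frequencies are computed at the same level; which member has the lower, that is the more negative, reaction energy is said only for differences above 1.0 kcal/mol; the reaction energies compared come from the single level B3LYP-D3(BJ)/def2-SVP, for the gas phase; one definition serves both members: right-hand side less left-hand side, taken between the separate, relaxed molecules of the two sides; in the free energies the temperature is 298.15 K and each molecule is an ideal gas at 1 atm; where one molecule becomes two, vibration is traded for the free motion of a further molecule, and the entropy so gained puts the reaction energy in free energy below the electronic one. The reaction energies in electronic energy are 26.3 kcal/mol (the chloro member) and 28.5 kcal/mol (the formyl member): a difference of 2.2 kcal/mol, and the chloro member lies lower. In free energy, 11.2 kcal/mol is computed as the reaction energy of the chloro member, 13.7 kcal/mol as that of the formyl member; the chloro member's reaction energy is the lower of the two, by 2.5 kcal/mol. Run the formyl member's reaction forwards and the chloro member's backwards, on paper: the energy of that exchange is the formyl member's reaction energy less the chloro member's. The shifts from electronic energy to free energy are -15.1 kcal/mol (the chloro member) and -14.8 kcal/mol (the formyl member); that takes the difference from +2.2 kcal/mol to +2.5 kcal/mol: a change of 0.3 kcal/mol. For this class the count runs over 320 pairs, which draw on 264 reactions: by size, reaction energies shift by 14.8 kcal/mol in the median and differences change by 0.3 kcal/mol; eight in ten differences change by no more than 0.7 kcal/mol; ranking is possible in electronic energy for 192 pairs: in free energy the ranking comes out the same in 163, opposite in none, too close to call in 29; this pair is part of that count. For a pair of the class that was not counted, carry the difference in electronic energy over unchanged; eight times out of ten the difference in free energy lies within 0.7 kcal/mol of that; the lower member stays the lower in 163 of 192 pairs that can be ranked; single reaction energies are shifted at least twice as much, 14.8 kcal/mol against 0.3 kcal/mol in the median; the accuracy of the harmonic treatment is not what these counts test. Carried over unchanged, this pair's difference would be off by 0.3 kcal/mol, within the 0.7 kcal/mol allowed; the chloro member stays the lower member, in electronic energy and in free energy.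

How often such an estimate holds was counted on some computed cases of the class; for further cases it may hold less often.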